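`CC(C)[C:7]1=[C:10](C(C)(C)C)[O:9][C:5](=[O:4])[C:2]1=[O:6]`

Take the two bonds that have to break, O9-C5 and C5-C2, and find them in the reaction as drawn: `CC(C)[C:7]1=[C:10](C(C)(C)C)[O:9][C:5](=[O:4])[C:2]1=[O:6]>>CC(C)[C:7]([C:10](C(C)(C)C)=[O:9])=[C:2]=[O:6].[C-:5]#[O+:4]`. The step drawn here, read from left to right, is a loss of carbon monoxide from a furan-2,3-dione to an alpha-oxoketene.

Now walk through it with me. What are you looking at on the left? The reactant, `CC(C)[C:7]1=[C:10](C(C)(C)C)[O:9][C:5](=[O:4])[C:2]1=[O:6]`, is a single molecule with one ring of five atoms, four carbons and one oxygen. Go round that ring by the labels: C7 is double-bonded to C10, C10 is joined to the ring oxygen O9, O9 to C5, C5 to C2, and C2 back to C7. Two of the ring carbons each carry an oxygen outside the ring by a double bond: C5 holds O4 and C2 holds O6. So you have two neighbouring carbonyl groups, and C5 is the carbonyl carbon attached to the ring oxygen.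

What sits on the reacting atoms? C7 bears an isopropyl group and C10 bears a tert-butyl group. C2 and C5 carry no substituent beyond their oxygens. No bond inside either alkyl group changes as drawn.

And on the right? You find two molecules. C5 and O4 have left as carbon monoxide, drawn with a triple bond between them. The other molecule is an open chain.

Now count the changes. O9-C5 breaks and C5-C2 breaks, and the ring opens. No new bond forms between atoms that were apart in the reactant. What remains is a change of order among the atoms that stay. O9-C10 rises to a double bond, so C10 becomes a ketone carbon carrying the tert-butyl group. C7-C10 drops to a single bond. C2-C7 rises to a double bond. C2-O6 is drawn double on both sides, and the atoms C7, C2 and O6 make up the ketene unit, with the isopropyl group on C7.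

One molecule on the left, two on the right: that is the whole of the drawn change.

At B3LYP-D3(BJ)/def2-SVP in the gas phase: electronic energies, counted from the minimum at the reactant end of the path; a bond's progress is the share made of its change in Wiberg bond order between the path's two ends. The barrier comes to 34.6 kcal/mol, the reaction energy to +23.0 kcal/mol. The saddle point in numbers: O9-C5 2.12 Å (bond order 0.21) and C5-C2 2.18 Å (bond order 0.28). 74%: so far, on the mean, the two breaking bonds have come at the saddle point; over 158 steps of the class, computed alike, the median is 69%, and the middle eight tenths run from 65% to 74%: this step lies at the upper edge of that span, within a point of its end. Halved at the median of their reaction energies, +18.8 kcal/mol, these steps show a median of 67% at the saddle points of the less uphill half and of 72% in the other half: in this class the bonds have come less far at the saddle points of the less uphill steps; this step is of the more uphill half. Three classes, computed alike and ordered by their median reaction energies, each with that median and, behind it, the median of how far the bonds have come at its saddle points: 57 steps of the kind a 1,3-dipolar cycloaddition of an azomethine imine to an alkyne: -58.7 kcal/mol, 24%; 54 steps of the kind a ring closure of an alpha-diazoimine to a 1,2,3-triazole: -22.4 kcal/mol, 20%; this step's own class, 158 steps: +18.8 kcal/mol, 69%. Of every 100 steps of this step's class 78 have the bond in O9-C5's place further along at the saddle point, 0 the one in C5-C2's place, and in 22 the two are level or no call can be made; for this step no call can be made. On a next step of this step's class allow for 5 points to either side of the class's median: eight of ten or more of its steps lie within that; less far the less uphill that next step is.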